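`N#C[C:8]#[CH:2].C1CO[BH:5]O1`

The alkyne carbon C8 carries the cyano group, and its neighbour C2 carries one hydrogen and no other substituent. Boron B5 stands in a five-membered ring, bonded to both ring oxygens, and the two remaining ring atoms are carbons. Besides those two oxygens, B5 carries a single further atom, the hydrogen H5. The step as drawn is `N#C[C:8]#[CH:2].C1CO[BH:5]O1>>N#C[C:8](=[CH2:2])[B:5]1OCCO1`. As drawn, from left to right, this step is a hydroboration of an alkyne by a free monomeric borane, boron and hydrogen adding to one side over four centres. Two bonds form, C8-B5 and C2-H5, and B5-H5 breaks. The carbon-carbon triple bond of the left side appears as a double bond on the right. Boron ends on C8, the carbon with the cyano group, and H5 ends on C2, which becomes a methylene end.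

The saddle point and the minima on both sides were optimised at B3LYP-D3(BJ)/def2-SVP, and every other level named here is a single point on that set of structures. Two questions are open. How high is the saddle point, and how much energy separates the two sides? How far do these two numbers differ from level to level? The setting, unless another is named: electronic energy, B3LYP-D3(BJ)/def2-SVP, the gas phase, with a barrier measured from the separated molecules. The optimised structures carry a barrier that comes to 34.3 kcal/mol above the separated molecules, in electronic energy at B3LYP-D3(BJ)/def2-SVP in the gas phase. Between the two sides they give a reaction energy that comes to -54.6 kcal/mol between the separate, relaxed molecules of the two sides, in electronic energy at B3LYP-D3(BJ)/def2-SVP in the gas phase.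

What remains once the dispersion term is taken away? The basis set stays as it was, and on the same geometries the calculation yields a barrier that comes to 39.2 kcal/mol above the separated molecules, in electronic energy at B3LYP/def2-SVP//B3LYP-D3(BJ)/def2-SVP in the gas phase. For the two sides it yields a reaction energy that comes to -50.6 kcal/mol between the separate, relaxed molecules of the two sides, in electronic energy at B3LYP/def2-SVP//B3LYP-D3(BJ)/def2-SVP in the gas phase. At B3LYP-D3(BJ)/def2-SVP, in electronic energy, the D3(BJ) dispersion term lowers the barrier, counted from the separated molecules, by 4.9 kcal/mol.

Which numbers come from M06-2X/def2-TZVP? The saddle point stands at a barrier that comes to 37.5 kcal/mol above the separated molecules, in electronic energy at M06-2X/def2-TZVP//B3LYP-D3(BJ)/def2-SVP in the gas phase. The two sides are separated by a reaction energy that comes to -51.8 kcal/mol between the separate, relaxed molecules of the two sides, in electronic energy at M06-2X/def2-TZVP//B3LYP-D3(BJ)/def2-SVP in the gas phase. With B3LYP-D3(BJ)/def2-SVP as the reference, M06-2X/def2-TZVP//B3LYP-D3(BJ)/def2-SVP gives a barrier, counted from the separated molecules, that is 3.2 kcal/mol higher, in electronic energy in the gas phase.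

Two levels remain, with one method name and two basis sets. On the same geometries, the first of them brings a barrier that comes to 37.4 kcal/mol above the separated molecules, in electronic energy at ωB97X-D/6-311+G(d,p)//B3LYP-D3(BJ)/def2-SVP in the gas phase. For the two sides it brings a reaction energy that comes to -54.9 kcal/mol between the separate, relaxed molecules of the two sides, in electronic energy at ωB97X-D/6-311+G(d,p)//B3LYP-D3(BJ)/def2-SVP in the gas phase. With B3LYP-D3(BJ)/def2-SVP as the reference, ωB97X-D/6-311+G(d,p)//B3LYP-D3(BJ)/def2-SVP gives a barrier, counted from the separated molecules, that is 3.1 kcal/mol higher, in electronic energy in the gas phase.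

The last of them, on the same geometries, places the saddle point at a barrier that comes to 37.7 kcal/mol above the separated molecules, in electronic energy at ωB97X-D/def2-TZVP//B3LYP-D3(BJ)/def2-SVP in the gas phase. The two sides are separated by a reaction energy that comes to -54.1 kcal/mol between the separate, relaxed molecules of the two sides, in electronic energy at ωB97X-D/def2-TZVP//B3LYP-D3(BJ)/def2-SVP in the gas phase. With B3LYP-D3(BJ)/def2-SVP as the reference, ωB97X-D/def2-TZVP//B3LYP-D3(BJ)/def2-SVP gives a barrier, counted from the separated molecules, that is 3.4 kcal/mol higher, in electronic energy in the gas phase.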